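Seeing only `[nH]1c(CC)c([CH:5]=[O:6])c2c(OC)nc(Sc3cccnc3)nc12.C1C[N:9]([C@H]([C:7](=O)[OH:3])C1)/[CH:2]=[CH:1]\C>>O=[C:7]([O-:3])[C@H]1/[N+:9](CCC1)=[CH:2]\[C@H:1]([C@H:5](c1c([nH]c2c1c(OC)nc(Sc1cccnc1)n2)CC)[OH:6])C`, the forecaster reasoned that C1 would attack C5 while the carboxylic acid would deliver H3 to O6. What happens here is an addition of a proline enamine to an aldehyde. The substrate carries its aldehyde group on a five-membered ring with a ring N-H, next to the ring carbon that bears an ethyl group. That ring is fused to a six-membered ring with two nitrogen atoms, which bears a methoxy group and a sulfur-linked pyridine ring. In the propanal proline enamine, N9 is bonded to C2, and H3 sits on O3 of the carboxylic acid. Between the two sides, C5-C1 forms, O6-H3 forms and H3-O3 breaks. C2-C1 becomes single, N9-C2 turns into a double bond, and C5-O6 drops to a single bond. In the product, N9 carries a positive formal charge and O3 a negative one.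

The forecaster reasoned that charge would separate as N9 became iminium and the carboxyl group became carboxylate. Such separation would be tolerable in the gas phase only if the proton moved along with the forming bond, because an unprotonated alkoxide would be far too basic. The forecaster inferred that H3 should be roughly shared between O3 and O6. H3 should lie somewhat nearer O6, since the forming alkoxide oxygen should be the stronger base. As for the barrier, the forecaster argued that donation from the ring nitrogen would reduce the electrophilicity of C5. Pyramidalising that carbon should cost conjugation, and the fused pyrimidine should offset this only in part. The forecaster judged that these effects would raise the intrinsic barrier relative to a simple aldehyde. Against that, the saddle point should benefit from attractive contact between two large partners. The forecaster assumed that this binding would offset much of the intrinsic cost, and it reasoned that electronic energy should carry no entropy penalty on top. The expected barrier would be what remained of that cost.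

The coordinates and energies stem from a neural network potential named OrbMol v2. Barriers start from the isolated molecules, as gas-phase electronic energy. The calculation assigns the step a 9.2 kcal/mol barrier. The blind forecast of 5.0 kcal/mol for the barrier ended up 4.2 kcal/mol too low. For the step as a whole there is a reaction energy of -5.7 kcal/mol, between the separated, relaxed molecules of both sides. A single initial conformer underlies the barrier.

GFN2-xTB gave the bond orders, of Wiberg's kind. The saddle point has a bond order of 0.46 for C5-C1 in the transition state, with a bond order of 1.32 for C2-C1 and a bond order of 1.44 for N9-C2. The two carbon-oxygen bonds appear with a bond order of 1.32 for C5-O6 and a bond order of 1.30 for O3-C7. Around H3, the same structure has a bond order of 0.52 for H3-O3 and a bond order of 0.31 for O6-H3. The carbon-carbon contact shows a C5-C1 distance of 1.92 Å in the transition state, and the product has C5-C1 measuring 1.57 Å at the path's product end.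

The acid in the reactant has H3-O3 at 0.98 Å in the path's first minimum. The saddle point has H3-O3 at 1.12 Å at the saddle point. The guess of 1.30 Å for H3-O3 proved 0.18 Å too long. On the accepting oxygen, the product has O6-H3 measuring 0.99 Å at the product end. The saddle point has O6-H3 of length 1.30 Å at the transition state. The forecast of 1.13 Å for O6-H3 proved 0.17 Å too short. The potential imitates ωB97M-V in def2-TZVPD. The energy of the saddle point was lowered by three tenths of a kcal/mol, a shift fitted to DFT on like steps. Electronic energies contain no zero-point energy, while a hydrogen moves in this step.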